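`C[C:5](C)(/[CH:9]=[CH:3]/Br)[S:6][C:2]#[N:4]`

Let us read the groups off the board. C5 carries two methyl groups, S6 and the alkene carbon C9. C3, the other alkene carbon, carries a bromine. S6 also holds the cyano carbon C2, and N4 stands at the tip of that cyano group. We write the step out in full: `C[C:5](C)(/[CH:9]=[CH:3]/Br)[S:6][C:2]#[N:4]>>C[C:5](C)=[CH:9][C@@H:3](Br)[N:4]=[C:2]=[S:6]`. As drawn, from left to right, this step is a [3,3]-sigmatropic rearrangement of an allylic cyanate or thiocyanate to an isocyanate or isothiocyanate.

As drawn, N4-C3 forms and S6-C5 breaks, while C9-C3 drops to a single bond, C2-N4 drops to a double bond, and C5-C9 and C2-S6 each rise to a double bond. The six atoms C5, C9, C3, N4, C2 and S6 make up the array we follow. From these structures one would expect a single cyclic transition state and no intermediate. The forecaster reasoned that S6-C5 would be weak on its tertiary carbon. The forecaster argued that the bromine on C3 would slightly disfavour attack by N4. S6-C5 should therefore break ahead of N4-C3. The forecaster judged that the exothermic step would pull the transition state toward the reactant side in bond formation and keep it advanced in bond cleavage. The forecaster concluded that the transition state should be central. The forecaster assumed that the tertiary leaving carbon would lower the cost of the cleavage and with it the barrier.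

Now we walk along the path with the calculation. Unless the sentence names something else, read every energy as electronic energy at B3LYP-D3(BJ)/def2-SVP in the gas phase and every barrier as measured from the minimum at the reactant end of the path. Bond orders are Wiberg bond orders in the IAO basis. How many stages does the path run in? The blind forecast that the path would run in one stage holds: the path runs in one stage.

Take N4-C3 and S6-C5 at our next point: once 50% of the stretch of the path in which the bonds change lies behind, the electronic energy at B3LYP-D3(BJ)/def2-SVP in the gas phase has come to 16.7 kcal/mol above the minimum at the reactant end of the path; N4-C3 measures 2.21 Å (bond order 0.26), S6-C5 measures 2.82 Å (0.20). Where does the transition state lie? 51% of the stretch of the path in which the bonds change lies before the transition state. The blind forecast that the transition state would be central holds: at the transition state the two forming and breaking bonds stand, on average, at 53% of their change in bond order; under 40% counts as early and over 60% as late, so it is central; the per cent of the stretch measures something else, the place on the way.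

Do the two bonds change together or one after the other? S6-C5 is half changed at 29% of the stretch of the path in which the bonds change, and N4-C3 is half changed at 63% of that stretch. The blind forecast that S6-C5 would change before N4-C3 along the path holds: along the path S6-C5 changes before N4-C3.

We turn to the height of the climb. The calculation gives a barrier of 26.1 kcal/mol in electronic energy above the minimum at the reactant end of the path at ωB97M-V/def2-TZVP//B3LYP-D3(BJ)/def2-SVP in the gas phase. Beside it we write a barrier of 16.7 kcal/mol in electronic energy above the minimum at the reactant end of the path at B3LYP-D3(BJ)/def2-SVP in the gas phase. The blind forecast of 23.0 kcal/mol for the barrier in electronic energy above the minimum at the reactant end of the path at B3LYP-D3(BJ)/def2-SVP in the gas phase proved 6.3 kcal/mol too high.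

Back to N4-C3 and S6-C5: once 98% of the stretch of the path in which the bonds change lies behind, the electronic energy at B3LYP-D3(BJ)/def2-SVP in the gas phase has come to 4.2 kcal/mol below the minimum at the reactant end of the path; N4-C3 measures 1.46 Å (bond order 0.95), S6-C5 measures 3.32 Å (0.01). The point at 98% of that stretch is not the path's end: its energy stands 10.2 kcal/mol above the minimum at the product end of the path. For the whole step we find a reaction energy that comes to -14.4 kcal/mol in electronic energy between the minima at the two ends of the path at B3LYP-D3(BJ)/def2-SVP in the gas phase. With the geometries unchanged, a better level, ωB97M-V/def2-TZVP, gives this step a reaction energy of -4.4 kcal/mol.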